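The forecaster thought of a linear molecule with its negative charge on sulfur and its electrophilic character on the nitrile carbon, set against a terminal alkyne. The reaction as drawn is `c1ccc([C:1]#[N+:4][S-:5])cc1.CC(C)[C:7]#[CH:3]>>CC(C)[c:7]1[c:1](-c2ccccc2)[n:4][s:5][cH:3]1`. As drawn, from left to right, this step is a 1,3-dipolar cycloaddition of a nitrile sulfide to an alkyne. Partner A is `[S-:5][N+:4]#[C:1]c1ccccc1`, which bears C1, N4 and S5, and partner B is `[CH:3]#[C:7]C(C)C`, which bears C3 and C7.

In the drawing, C1 carries the phenyl ring and is bonded to N4, and N4 is bonded to S5. N4 bears the positive formal charge and S5 the negative one. C3 is the terminal alkyne carbon with its hydrogen, and C7 carries the isopropyl group. C1-N4 and C7-C3 are the triple bonds of the two reactants. C1 and C7 stand in separate molecules at the start, and so do S5 and C3. Two bonds form, C1-C7 and S5-C3. The product holds a five-membered ring, with the phenyl ring and the isopropyl group on neighbouring ring atoms.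

The forecaster reasoned that the isopropyl group would act as a weak donor and would favour joining the nitrile carbon to the terminal carbon. The forecaster concluded that the link from C1 to the substituted carbon C7 would be the poorer electronic match. It expected the isopropyl group beside the phenyl ring on C1 to add to the barrier as well. Both effects should raise the barrier, and the forecaster guessed a value for it on that account.

For the geometry, the forecaster pictured sulfur as large and polarizable. Its bond to C3 should be long at the transition state and still substantially engaged. The forecaster expected C1-C7 to be the shorter of the two, since it would join two smaller atoms and would carry more of the electronic driving force. The forecaster expected a strongly exothermic step, and that should pull the saddle point toward the reactants. The forecaster judged the transition state to be central, with both bonds clearly forming and still far from their final lengths.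

The calculation can be taken up with the energy of the whole change. The level is PBE0-D3(BJ)/def2-TZVP//B3LYP-D3(BJ)/def2-SVP in the gas phase, the energies are given in electronic energy and a barrier is counted from the separated molecules, unless something else is named. For the step as drawn, the calculation arrives at a reaction energy of -86.2 kcal/mol between the separate, relaxed molecules of the two sides, in electronic energy at PBE0-D3(BJ)/def2-TZVP//B3LYP-D3(BJ)/def2-SVP in the gas phase.

The frontier orbitals of the two partners come next. The gap from the HOMO of partner A to the LUMO of partner B at B3LYP-D3(BJ)/def2-SVP, 6.8 eV, is larger than the gap from the HOMO of partner B to the LUMO of partner A at B3LYP-D3(BJ)/def2-SVP, 5.3 eV.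

The next question is what the saddle point costs each partner in shape, and what the contact between them returns. The 14.9 kcal/mol of electronic energy to distort partner A, the 9.7 kcal/mol of electronic energy to distort partner B and the electronic interaction energy of -15.8 kcal/mol between them add up to the barrier of 8.8 kcal/mol in electronic energy above the separated molecules at B3LYP-D3(BJ)/def2-SVP in the gas phase.

The surroundings of the two partners are the next question. At B3LYP-D3(BJ)/def2-SVP, in electronic energy, the SMD (solvation model based on density) continuum model of toluene in place of the gas phase raises the barrier, counted from the separated molecules, by 2.7 kcal/mol. A second case comes after that one. At B3LYP-D3(BJ)/def2-SVP, in electronic energy, the SMD (solvation model based on density) continuum model of acetonitrile in place of the gas phase raises the barrier, counted from the separated molecules, by 3.2 kcal/mol.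

The height of the barrier itself is the next matter, with the structures held fixed. Level after level on the same structures (the saddle point and the minima on both sides, from B3LYP-D3(BJ)/def2-SVP), the barrier in electronic energy above the separated molecules in the gas phase reads 8.8 kcal/mol at B3LYP-D3(BJ)/def2-SVP, 13.8 kcal/mol at M06-2X/6-311+G(d,p), 13.1 kcal/mol at M06-2X/6-31G(d), 14.4 kcal/mol at ωB97X-D/def2-TZVP and 10.2 kcal/mol at PBE0-D3(BJ)/def2-TZVP. The blind forecast of 14.0 kcal/mol for the barrier in electronic energy above the separated molecules at PBE0-D3(BJ)/def2-TZVP//B3LYP-D3(BJ)/def2-SVP in the gas phase came out 3.8 kcal/mol too high.

Now the geometry of the saddle point, one new bond at a time. On the carbon side, the ring closes with C1-C7 measuring 1.45 Å at the product end of the path. The optimised saddle point has C1-C7 measuring 2.34 Å at the transition state. The forecast of 2.25 Å for C1-C7 came out 0.09 Å too short, which counts as a hit.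

The sulfur side of the ring closes with S5-C3 measuring 1.72 Å at the product end of the path. The same saddle point has S5-C3 measuring 2.66 Å at the transition state. The forecast of 2.45 Å for S5-C3 came out 0.21 Å too short.

How far the bonds have come is a question for the bond orders. The bond orders are of Wiberg's kind, in the IAO basis and the charges are IAO charges, at B3LYP-D3(BJ)/def2-SVP. The saddle point has a C1-C7 bond order of 0.23 at the transition state and an S5-C3 bond order of 0.26. Beside them stand a C1-N4 bond order of 2.16 and a C7-C3 bond order of 2.59. In terms of progress, C1-C7 stands at 19% of its change in bond order, and S5-C3 stands at 21% of its change in bond order. The two forming bonds have made 20% of their change in bond order on average, with a synchronicity of 0.95 at the transition state. At the transition state, S5-C3 and C1-C7 are about equally far along. Along the path the bonds change in one stage. The blind forecast that the transition state would be central does not hold: the transition state is early.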